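Let us write up the bonds that have to change in `O=[C:6]1[N:8](Cc2ncco2)[C:3](=O)[N:7]1Cc1ncco1>>O=[C:6]=[N:8]Cc1ncco1.O=[C:3]=[N:7]Cc1ncco1`: N8-C3 breaks, and C6-N7 breaks. The step drawn here, read from left to right, is an uncatalysed gas-phase cycloreversion of an isocyanate dimer (a 1,3-diazetidine-2,4-dione).

We read the left-hand side slowly. The ring has four members, C6, N8, C3 and N7, in that order around the board, with carbon and nitrogen alternating. C6 and C3 are carbonyl carbons. N8 and N7 each carry a methylene group, and each methylene group leads to an oxazole ring. Cutting N8-C3 and C6-N7 leaves two pieces: N8 stays with C6, and N7 stays with C3. In each piece, the remaining bond rises to a double bond, which gives N8-C6 on one side and N7-C3 on the other. Both pieces carry the same substituent, and we can write each as `O=C=NCc1ncco1`.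

The saddle point and the minima on both sides were optimised at B3LYP-D3(BJ)/def2-SVP. The other two levels are single points on those geometries. That leaves us with three open questions. What does each of the other levels do to the barrier? How high is the barrier at each level? And what is the energy of the two isocyanate molecules relative to the ring?

We need a convention on the board now. Energies are given in electronic energy at B3LYP-D3(BJ)/def2-SVP in the gas phase, unless something else is named, and a barrier is counted from the reactant at its lowest located minimum.

Let us take the shifts one level at a time, with the geometries left as they are. Set against B3LYP-D3(BJ)/def2-SVP, PBE0-D3(BJ)/def2-SVP//B3LYP-D3(BJ)/def2-SVP raises the barrier, counted from the reactant at its lowest located minimum, by 6.0 kcal/mol, both in electronic energy in the gas phase. For the remaining level, set against B3LYP-D3(BJ)/def2-SVP, ωB97X-D/def2-SVP//B3LYP-D3(BJ)/def2-SVP raises the barrier, counted from the reactant at its lowest located minimum, by 7.4 kcal/mol, both in electronic energy in the gas phase.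

Now we write the barriers themselves, in the same order of levels, with the geometry's own level at the head of the list: with the saddle point and the minima on both sides kept as optimised at B3LYP-D3(BJ)/def2-SVP, the barrier in electronic energy above the reactant at its lowest located minimum in the gas phase comes to 39.1 kcal/mol at B3LYP-D3(BJ)/def2-SVP, 45.1 kcal/mol at PBE0-D3(BJ)/def2-SVP and 46.5 kcal/mol at ωB97X-D/def2-SVP.

The last question concerns the two ends of the step, with the ring on one side and the two isocyanate molecules on the other. For this pair, the calculation gives a reaction energy of 17.3 kcal/mol in electronic energy between the separate, relaxed molecules of the two sides at B3LYP-D3(BJ)/def2-SVP in the gas phase. Next on the board we write a reaction energy of 25.7 kcal/mol in electronic energy between the separate, relaxed molecules of the two sides at PBE0-D3(BJ)/def2-SVP//B3LYP-D3(BJ)/def2-SVP in the gas phase. The list closes with a reaction energy of 23.8 kcal/mol in electronic energy between the separate, relaxed molecules of the two sides at ωB97X-D/def2-SVP//B3LYP-D3(BJ)/def2-SVP in the gas phase.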